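`C[C:10]#[N+:8][CH-:1]/[CH:6]=[C:3](/c1ccoc1)[CH3:7]`

Start with what sits on the atoms that matter. C10 is the nitrile carbon: it carries a methyl group and is triply bonded to N8, which bears the positive charge. N8 is joined to C1, the carbon with the negative charge. C1 carries one hydrogen and is joined to the vinyl carbon C6, and C6 is double-bonded to C3. C3 holds a furan ring, attached through a ring carbon one atom removed from the oxygen, and also the methyl carbon C7. One of the three hydrogens on C7 is H7.

Drawn in full, the reaction is `C[C:10]#[N+:8][CH-:1]/[CH:6]=[C:3](/c1ccoc1)[CH3:7]>>C/[CH:10]=[N:8]/[CH:1]=[CH:6]\[C:3](c1ccoc1)=[CH2:7]`.

As drawn, from left to right, this step is a [1,6] shift of hydrogen from a methyl group, cis to the dipole on the far carbon of the vinyl group, to the nitrile carbon of a C-vinyl nitrile ylide, giving a 2-azatriene.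

One bond forms and one breaks: H7-C10 is the new bond, and H7-C7 is lost. Along the chain the drawing also moves the double bonds: C7-C3 rises to a double bond, C3-C6 drops to a single bond, and C6-C1 rises to a double bond. On the product side, C10 carries the former H7 and its methyl group and is double-bonded to N8, and N8 is single-bonded to C1. C3 keeps the furan ring, and C7 is now a methylene end. The formal charges on N8 and C1 are gone, and the furan ring is drawn alike on both sides.

What a synthetic chemist wants from the calculation is the energy cost of moving that hydrogen and where the atoms stand along the way. Throughout, energies are given in electronic energy at B3LYP-D3(BJ)/def2-SVP in the gas phase and a barrier is counted from the minimum at the reactant end of the path, unless something else is named. Bond orders are Wiberg bond orders in the IAO basis.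

The atoms to keep an eye on are H7, C7 and C10. 51% into the stretch of the path in which the bonds change, the electronic energy at B3LYP-D3(BJ)/def2-SVP in the gas phase stands at 9.9 kcal/mol above the minimum at the reactant end of the path; H7-C10 is 1.62 Å long (bond order 0.20), H7-C7 is 1.17 Å long (0.73).

Where does the transition state lie? The transition state comes at 62% of the stretch of the path in which the bonds change.

How high is the transition state? The calculation gives an 11.4 kcal/mol barrier above the minimum at the reactant end of the path, in electronic energy at B3LYP-D3(BJ)/def2-SVP in the gas phase, and beside it stands a 12.9 kcal/mol barrier above the minimum at the reactant end of the path, in electronic energy at ωB97M-V/def2-TZVP//B3LYP-D3(BJ)/def2-SVP in the gas phase.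

How far have the two bonds at H7 changed at that point? At the transition state the two forming and breaking bonds stand, on average, at 43% of their change in bond order; under 40% counts as early and over 60% as late, so it is central; the per cent of the stretch measures something else, the place on the way. The path has a single stage.

Now back to H7, C7 and C10. 75% into the stretch of the path in which the bonds change, the electronic energy at B3LYP-D3(BJ)/def2-SVP in the gas phase stands at 5.6 kcal/mol above the minimum at the reactant end of the path; H7-C10 is 1.17 Å long (bond order 0.71), H7-C7 is 1.59 Å long (0.21).

The path goes on beyond the point at 75% of that stretch: the energy there is still 20.8 kcal/mol above the minimum at the product end of the path. The step as a whole comes to a -15.2 kcal/mol reaction energy between the minima at the two ends of the path, in electronic energy at B3LYP-D3(BJ)/def2-SVP in the gas phase. This step's reaction energy is better taken from ωB97M-V/def2-TZVP, which on the same geometries gives -23.0 kcal/mol.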